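Notes to self, starting at the reactant end, where no bond has changed yet. The step as drawn: `Br[C:5]#[N+:4][O-:6].COB(OC)[C:9]#[CH:8]>>COB(OC)[c:9]1[c:5](Br)[n:4][o:6][cH:8]1`.

As drawn, from left to right, this step is a 1,3-dipolar cycloaddition of a nitrile oxide to an alkyne.

Left partner: `[O-:6][N+:4]#[C:5]Br`. Read along its chain: bromine on C5, C5 triple-bonded to N4, N4 bonded to O6. N4 carries the formal plus charge and O6 the formal minus. Then the other partner, `[CH:8]#[C:9]B(OC)OC`. C9 and C8 share the triple bond. C9 carries the boron, the boron carries two methoxy groups, and C8 carries a hydrogen.

Now the right side: `COB(OC)[c:9]1[cH:8][o:6][n:4][c:5]1Br`. The drawn product has a five-membered ring, running O6, N4, C5, C9, C8 and back to O6. In it, C5 is bonded to N4, C9 and bromine; C9 to C5, C8 and boron; C8 to C9, O6 and hydrogen. The bromine and the boron group stay outside the ring. Two bonds form: C5-C9 and O6-C8. Each new bond joins one end of the three-atom chain to one end of the alkyne. The carbon end of the chain goes to the boron-bearing alkyne carbon, and the oxygen end goes to the hydrogen-bearing one. No bond is drawn as breaking. C5-N4 is a triple bond on the left and a ring bond on the right, and the same holds for C9-C8.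

Time to put energies on this. Unless something else is named, barriers are counted from the complex of the two partners and given in electronic energy, in the gas phase, at B3LYP-D3(BJ)/def2-SVP. How high is the transition state? The calculation gives a barrier that comes to 11.3 kcal/mol above the complex of the two partners, in electronic energy at B3LYP-D3(BJ)/def2-SVP in the gas phase. Right beside it stands a barrier that comes to 13.7 kcal/mol above the complex of the two partners, in electronic energy at ωB97M-V/def2-TZVP//B3LYP-D3(BJ)/def2-SVP in the gas phase.

Where on the path does the transition state lie? 25% of the stretch of the path in which the bonds change lies before the transition state.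

For everything on bonds from here on: the bond orders are of Wiberg's kind, in the IAO basis and the charges are IAO charges. How far have the two forming bonds come at the transition state? At the transition state the two forming bonds stand, on average, at 18% of their change in bond order; under 40% counts as early and over 60% as late, so it is early; the per cent of the stretch measures something else, the place on the way. Along the path the bonds change in one stage.

On to the atoms: C5 with C9, and O6 with C8. Along the computed path, the point at 48% of the stretch of the path in which the bonds change has an electronic energy at B3LYP-D3(BJ)/def2-SVP in the gas phase of 3.3 kcal/mol above the complex of the two partners, with 2.03 Å for C5-C9 (bond order 0.54), 2.02 Å for O6-C8 (0.49).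

Back to C5 and C9, and to O6 and C8. The point at 100% of that stretch has an energy of -66.2 kcal/mol, with 1.49 Å for C5-C9 (bond order 1.16), 1.40 Å for O6-C8 (1.11). From the point at 100% of that stretch the energy has 11.8 kcal/mol yet to fall to the minimum at the product end of the path. For the step, the calculation finds a reaction energy that comes to -78.0 kcal/mol between the minima at the two ends of the path, in electronic energy at B3LYP-D3(BJ)/def2-SVP in the gas phase.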